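Student: When I read a barrier for this rearrangement, how far does the number depend on the level it was obtained at?

Tutor: Start with the bonds. In `CCC[C@@H:5]([CH2:2][CH:4]=[CH2:1])[CH:9]=[CH2:8]` a new bond C1-C8 forms between the two terminal methylene carbons of the vinyl and allyl groups, and C2-C5 breaks, the bond that ties the allyl methylene to the carbon bearing the propyl chain. Around these two events the double bonds change places. C1-C4 drops to a single bond and C4-C2 rises to a double bond. C9-C8 drops to a single bond and C5-C9 rises to a double bond. What comes out is `CCC/[CH:5]=[CH:9]\[CH2:8][CH2:1][CH:4]=[CH2:2]`, with one terminal alkene and one internal alkene next to the propyl chain. At the saddle point the reacting atoms form a ring of six atoms, in the boat shape.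

Before any energy, the convention: what follows is electronic energy at B3LYP-D3(BJ)/def2-SVP in the gas phase wherever nothing else is named, with each barrier counted from the reactant at its lowest located minimum. The saddle point and the minima on both sides were optimised there, and every other level is a single point on those structures.

What does each of the other levels do to the barrier? Take them by name, beginning with the two of one family. Going from B3LYP-D3(BJ)/def2-SVP to PBE0-D3(BJ)/def2-SVP//B3LYP-D3(BJ)/def2-SVP, in electronic energy in the gas phase, raises the barrier, counted from the reactant at its lowest located minimum, by 3.2 kcal/mol. With the other basis set, going from B3LYP-D3(BJ)/def2-SVP to PBE0-D3(BJ)/def2-TZVP//B3LYP-D3(BJ)/def2-SVP, in electronic energy in the gas phase, raises the barrier, counted from the reactant at its lowest located minimum, by 2.6 kcal/mol.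

Now the next family, with three basis sets. Going from B3LYP-D3(BJ)/def2-SVP to ωB97X-D/6-311+G(d,p)//B3LYP-D3(BJ)/def2-SVP, in electronic energy in the gas phase, raises the barrier, counted from the reactant at its lowest located minimum, by 7.9 kcal/mol. Going from B3LYP-D3(BJ)/def2-SVP to ωB97X-D/def2-SVP//B3LYP-D3(BJ)/def2-SVP, in electronic energy in the gas phase, raises the barrier, counted from the reactant at its lowest located minimum, by 8.3 kcal/mol. And going from B3LYP-D3(BJ)/def2-SVP to ωB97X-D/def2-TZVP//B3LYP-D3(BJ)/def2-SVP, in electronic energy in the gas phase, raises the barrier, counted from the reactant at its lowest located minimum, by 7.9 kcal/mol.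

How high, then, is the barrier itself at each level? In the same order, with the saddle point and the minima on both sides kept as optimised at B3LYP-D3(BJ)/def2-SVP, the barrier in electronic energy above the reactant at its lowest located minimum in the gas phase comes to 40.1 kcal/mol at B3LYP-D3(BJ)/def2-SVP, 43.3 kcal/mol at PBE0-D3(BJ)/def2-SVP, 42.7 kcal/mol at PBE0-D3(BJ)/def2-TZVP, 48.0 kcal/mol at ωB97X-D/6-311+G(d,p), 48.4 kcal/mol at ωB97X-D/def2-SVP and 48.0 kcal/mol at ωB97X-D/def2-TZVP.

One question remains: where does the product lie against the reactant? At the level of the geometries the calculation finds a -1.3 kcal/mol reaction energy in electronic energy between the separate, relaxed molecules of the two sides at B3LYP-D3(BJ)/def2-SVP in the gas phase. The two single points of the first family yield a -1.4 kcal/mol reaction energy in electronic energy between the separate, relaxed molecules of the two sides at PBE0-D3(BJ)/def2-SVP//B3LYP-D3(BJ)/def2-SVP in the gas phase and a -1.1 kcal/mol reaction energy in electronic energy between the separate, relaxed molecules of the two sides at PBE0-D3(BJ)/def2-TZVP//B3LYP-D3(BJ)/def2-SVP in the gas phase. For the second family the computed values are a -0.7 kcal/mol reaction energy in electronic energy between the separate, relaxed molecules of the two sides at ωB97X-D/6-311+G(d,p)//B3LYP-D3(BJ)/def2-SVP in the gas phase, a -1.1 kcal/mol reaction energy in electronic energy between the separate, relaxed molecules of the two sides at ωB97X-D/def2-SVP//B3LYP-D3(BJ)/def2-SVP in the gas phase and a -0.9 kcal/mol reaction energy in electronic energy between the separate, relaxed molecules of the two sides at ωB97X-D/def2-TZVP//B3LYP-D3(BJ)/def2-SVP in the gas phase.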